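How do I read the step `[C-:7]#[O+:4].C=C(C)[C:2](=C)[NH:1]N>>C=C(C)[C:2](=C)[C:7](=[O:4])[NH:1]N`, and how far does its barrier depend on the kind of calculation?

C7-C2 and N1-C7 have to be made, and N1-C2 has to be broken. The steps of one class all share one pattern of changing bonds between the same elements; in this step a carbon-carbon bond forms, a carbon-nitrogen bond forms, a carbon-nitrogen bond breaks and a carbon-oxygen triple bond becomes a double bond; the members are steps that start from two molecules, taken from a public data set and computed anew. Membership goes by the changing bonds and by which of them share an atom, not by what else the molecules bear; the largest member has 10 non-hydrogen atoms.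

Now take the two molecules in turn. `[C-:7]#[O+:4]` is carbon monoxide: C7 is its carbon, with the formal negative charge, and O4 is its oxygen, with the formal positive charge. `C=C(C)[C:2](=C)[NH:1]N` is an open-chain diene that bears a hydrazinyl group. C2 is an inner diene carbon with three neighbours: a methylene end joined by a double bond, the other inner diene carbon, which carries a methyl group and the second methylene end, and N1. N1 bears one hydrogen and is joined to a terminal nitrogen with two hydrogens. C7 is the atom common to both new bonds. At the saddle point, three of the four labelled atoms form a ring and the fourth lies outside it. The product `C=C(C)[C:2](=C)[C:7](=[O:4])[NH:1]N` has a new carbonyl group at C7, which bears O4 by a double bond and is joined to C2 and N1 by single bonds, and it carries no formal charges.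

Gas phase, electronic energies, barriers from the separated molecules; the geometries come from B3LYP-D3(BJ)/def2-SVP. This step's barrier reads 82.8 kcal/mol at M06-2X/def2-TZVP and 82.9 kcal/mol at ωB97M-V/def2-TZVP, a move by +0.1 kcal/mol. Its class, 68 steps computed alike, has a median of +0.5 kcal/mol for that change, with eight of ten from -0.4 kcal/mol to +1.3 kcal/mol: this step lies inside that span. A small median move, +0.5 kcal/mol: the allowance is what to mind; for a next step computed alike expect the barrier at ωB97M-V/def2-TZVP within 0.9 kcal/mol of its barrier at M06-2X/def2-TZVP plus the class's median: in the class itself that held for eight of ten or more of the steps. With nothing added this step's barrier at M06-2X/def2-TZVP lies 0.1 kcal/mol from the one at ωB97M-V/def2-TZVP; the class's median brings it to 83.3 kcal/mol, which is 0.4 kcal/mol off: within the allowance; here the barrier at M06-2X/def2-TZVP taken as it is lies nearer than the sum. This step is one of the 68 steps counted.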